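I start from the drawing: `[CH2:7]=[CH:1][CH:5]=[CH2:8].Fc1ccc(C[CH:9]=[O:4])cc1>>Fc1ccc(C[C@H:9]2[CH2:7][CH:1]=[CH:5][CH2:8][O:4]2)cc1`. C9 is the carbonyl carbon, and O4 is the oxygen doubly bonded to it. C9 carries one hydrogen and a methylene group. That methylene links C9 to a benzene ring, and the ring has a fluorine opposite the methylene. The other partner is the diene `[CH2:7]=[CH:1][CH:5]=[CH2:8]`. C7 and C8 are its terminal methylene carbons. C1 and C5 are its inner carbons, and they carry one hydrogen each. So C7 and C8 are the ends that have to reach the carbonyl group.

What must happen? Two bonds form: C7-C9 and C8-O4. C9-O4 drops to a single bond. C7-C1 and C5-C8 drop to single bonds. C1-C5 rises to a double bond. I can now write the result, `Fc1ccc(C[C@H:9]2[CH2:7][CH:1]=[CH:5][CH2:8][O:4]2)cc1`. Its six-membered ring holds O4, C9, C7, C1, C5 and C8, and the fluorinated benzyl group stays on C9.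

Where is the fork? It lies in the shape of the transition state alone. Both paths make the same two bonds, and both run through a transition state with the reacting atoms in a ring of six. One is called endo, the other exo.

The forecaster reasoned that the benzyl group was out of conjugation with the carbonyl group. It reasoned that the remote fluorine would tune C9 equally on both paths. The forecaster expected that the methylene spacer would let the aryl ring fold over the diene on the endo path. That folded shape should gain attraction from dispersion. The forecaster argued that this gain would exceed what the fold would spend. The forecaster expected that the endo path would have the lower barrier.

Energies are given in electronic energy at ωB97M-V/def2-TZVP//B3LYP-D3(BJ)/def2-SVP in the gas phase and a barrier is counted from the separated molecules, unless something else is named. On the barriers: the blind forecast that the endo path would have the lower barrier does not hold: the barrier in electronic energy above the separated molecules at ωB97M-V/def2-TZVP//B3LYP-D3(BJ)/def2-SVP in the gas phase on the endo path, 24.4 kcal/mol, and that on the exo path, 25.0 kcal/mol, are about the same.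

I keep both values in view and ask for the gap. The barrier in electronic energy above the separated molecules at ωB97M-V/def2-TZVP//B3LYP-D3(BJ)/def2-SVP in the gas phase of the exo path and that of the endo path lie 0.6 kcal/mol apart, which counts as about the same. The endo path and the exo path lie too close to name a winner. I write that down and move on.

Now the two transition states. I need a measure of bond change. The bond orders are of Wiberg's kind, in the IAO basis, at B3LYP-D3(BJ)/def2-SVP. Where does each transition state stand on its path? The transition state is central in both paths. Then I ask about the forming bonds C7-C9 and C8-O4. The two paths are about the same in the mean share of their change in bond order that the two forming bonds have made, the share of its change in bond order that C7-C9 has made, the share of its change in bond order that C8-O4 has made and the synchronicity, all at the transition state.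

I turn to the product side. Both paths end in the one drawn product. The reaction energy in electronic energy between the separate, relaxed molecules of the two sides at ωB97M-V/def2-TZVP//B3LYP-D3(BJ)/def2-SVP in the gas phase on the endo path, -28.5 kcal/mol, and that on the exo path, -28.2 kcal/mol, are about the same.

One last check: the barriers at the level of the geometries. The barrier in electronic energy above the separated molecules at B3LYP-D3(BJ)/def2-SVP in the gas phase on the endo path, 17.7 kcal/mol, and that on the exo path, 18.7 kcal/mol, are about the same.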